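Bonds to make and bonds to break are read from the drawn reaction: `CC[N+:7](=[CH2:5])[O-:6].FC(F)[C:8]#[CH:4]>>CC[N:7]1[CH2:5][C:8](C(F)F)=[CH:4][O:6]1`. The step drawn here, read from left to right, is a 1,3-dipolar cycloaddition of a nitrone to an alkyne. Two bonds form, C5-C8 and O6-C4, and no connection between two atoms is gone on the product side. What is lost is multiple bonding. C5-N7, a double bond in the nitrone, drops to a single bond. C8-C4, a triple bond in the alkyne, stands as a double bond in the product. The nitrone is `[CH2:5]=[N+:7]([O-:6])CC`: N7 carries the ethyl group and a formal positive charge, O6 carries a formal negative charge, and C5 is a methylene end with two hydrogens. The alkyne is `[CH:4]#[C:8]C(F)F`, with a terminal C4 that bears one hydrogen and a C8 that bears the difluoromethyl group. The product `CC[N:7]1[CH2:5][C:8](C(F)F)=[CH:4][O:6]1` is a dihydroisoxazole with no formal charges, a five-membered ring that runs through N7, C5, C8, C4 and O6. Electronic energies in the gas phase are used throughout; by reaction energy is meant the difference between the separate, relaxed molecules of the two sides; the geometries come from B3LYP-D3(BJ)/def2-SVP and stay the same at both levels. This step's reaction energy is -49.7 kcal/mol at B3LYP/def2-SVP and -56.0 kcal/mol at B3LYP-D3(BJ)/def2-SVP: a shift of -6.3 kcal/mol. For this class (416 counted steps), the median shift is -6.9 kcal/mol and eight of ten fall between -8.7 kcal/mol and -5.4 kcal/mol; among those counted, this step lies inside that span. For a further step of this class, the class's rule gives that step's reaction energy at B3LYP-D3(BJ)/def2-SVP as the one at B3LYP/def2-SVP less 6.9 kcal/mol, with a margin of 1.8 kcal/mol, that span's farthest reach from its median; the margin is on the shift between the two levels alone, not on how accurate either level is. On this step: -49.7 kcal/mol less 6.9 kcal/mol gives -56.6 kcal/mol; at B3LYP-D3(BJ)/def2-SVP the calculation gives -56.0 kcal/mol; the two values lie 0.6 kcal/mol apart, inside the margin.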